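`CC(C)[C-:9]([CH:5]=[CH2:3])[N+:1]#[C:4]C`

An isopropyl group and a vinyl group sit on C9, the carbon that carries the formal negative charge in the reactant of `CC(C)[C-:9]([CH:5]=[CH2:3])[N+:1]#[C:4]C>>CC(C)[C:9]1=[CH:5][CH2:3][C:4](C)=[N:1]1`. The step drawn here, read from left to right, is a 1,5-electrocyclisation of a C-vinyl nitrile ylide. Three substituents surround C9 as drawn: the isopropyl group, attached through its methine carbon; the vinyl group, made up of C5 and its terminal methylene carbon C3; and N1, which carries the formal positive charge. N1 is linked to C4 by a triple bond, and C4 bears a methyl group. The reactant therefore contains an open chain of five heavy atoms, C3, C5, C9, N1 and C4, with the isopropyl group on its middle atom and the methyl group on C4. One end of this chain, C3, holds two hydrogens, and the other end, C4, holds none. C5 holds one hydrogen, and C9 holds none. Between the two drawings, the ends of the chain become bonded: C4-C3 forms. C5-C3 drops to a single bond, and C9-C5 rises to a double bond. The triple bond that links N1 to C4 is drawn as a double bond on the product side. No atom leaves and no hydrogen changes its carbon, so reactant and product are isomers. The two formal charges of the reactant are absent from the product. What is new in `C[C:4]1=[N:1][C:9](C(C)C)=[CH:5][CH2:3]1` is a neutral five-membered ring of C9, C5, C3, C4 and N1, with one nitrogen in it; C3 is now a ring methylene carbon, C4 keeps its methyl group, and C9 keeps its isopropyl group. Both barriers count from the reactant at its lowest located minimum, at B3LYP-D3(BJ)/def2-SVP, with geometries and harmonic frequencies of that level, as an ideal gas at 298.15 K and 1 atm; in this class one molecule passes through the saddle point. The Gibbs free energy of activation is the electronic barrier plus the changes in zero-point energy and thermal enthalpy, plus the entropy term, which is minus the temperature times the change in entropy. A correction of -0.2 kcal/mol leads from 12.7 kcal/mol in electronic energy to 12.5 kcal/mol in free energy. 66 reactions of the class are counted: their median correction is +0.7 kcal/mol, and four of five run from -0.2 kcal/mol to +1.0 kcal/mol; here it lies at the lower end of that range. Among these reactions a correction of +0.7 kcal/mol brought the electronic barrier to the one in free energy, within a margin of 0.9 kcal/mol, in at least four cases in five. Here: 12.7 kcal/mol plus 0.7 kcal/mol makes 13.4 kcal/mol, against 12.5 kcal/mol computed: 0.9 kcal/mol apart, inside the margin.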